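`c1c(c(ccc1S(Nc1nccs1)(=O)=O)[O:3][c:6]1ccc([cH:9][c:10]1-[c:2]1[cH:5]cn[n:1]1[CH3:8])OC(F)(F)F)C#N`

Both sides of this step share the same two rings at the moving bond, the ether link through O3, the nitrile, and the sulfonamide arm with its five-membered ring. Here is the molecule: `c1c(c(ccc1S(Nc1nccs1)(=O)=O)[O:3][c:6]1ccc([cH:9][c:10]1-[c:2]1[cH:5]cn[n:1]1[CH3:8])OC(F)(F)F)C#N`. Both geometries and energies come from a neural network potential, OrbMol v2. Now find the moving part: it is C2-C10, which joins a five-membered ring carrying two nitrogens to a six-membered ring. No bond forms or breaks: this is a rotation around the bond linking two aromatic rings, through the plane. What sits around that bond? Around C2-C10, C6 bears an ether oxygen, C9 bears a hydrogen, N1 bears a methyl group and C5 bears a hydrogen. Which edges meet on the way through? At the top N1 faces C9 and C5 faces C6. The passage with N1 facing C6 was not computed.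

The forecaster, working from the drawing alone, judged this the kinder of the two passages, for the other one pressed the methyl group against the bulky aryloxy group. The main cost of reaching the flat form, in that view, was the meeting of methyl hydrogen H8 with H9, eased by the way a five-membered ring splays its substituents outward. H5 against O3 seemed only mildly repulsive, perhaps partly offset by a weak attraction between a polarised ring hydrogen and the oxygen. The forecaster granted that the electron-rich five-membered ring and the phenyl ring gained a little from sharing one plane, though too little to beat the methyl contact. The start was therefore pictured as strongly twisted, more so than in a simpler molecule without the ortho oxygen and its aryl group. That cyano-bearing aryl group was also thought to fold over the face of the five-membered ring in the gas phase, and flattening had to break up that contact at some extra cost. Some relaxation through angle bending was allowed for in the final estimate.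

Now look at the calculation, beginning with the geometry. How far do the rings turn? The angle between the two ring planes is about 50° at the outset, 1° at the top and about 55° at the finish. On the twist at the start the forecaster said 57°, which is about 7° too wide. At the top the torsion angle N1-C2-C10-C6 comes to 180°. What meets at the top? On the edge where N1 faces C9, the closest contact at the top is H8···H9 at 2.05 Å. On the edge where C5 faces C6, the closest contact at the top is H5···O3 at 2.21 Å. And the framework around the moving bond? C2-C10 comes to 1.48 Å at the top, against 1.47 Å at the outset and 1.47 Å at the finish. The angle C2-C10-C6 runs from 121° through 122° at the top to 121°. The potential imitates ωB97M-V in def2-TZVPD. What about the energies? Energies are gas-phase electronic energy, counted from the first minimum. The climb presents a 5.8 kcal/mol barrier. The barrier comes from a single initial conformer. The end lies 1.1 kcal/mol above the start, which leaves 4.7 kcal/mol for the reverse step. And the forecast? For the barrier the guess came to 4.5 kcal/mol, 1.3 kcal/mol too low.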